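In the reaction `COC(=O)[N-:5][N+:1](C)=[CH2:3].CO/[CH:2]=[CH:4]/C>>COC(=O)[N:5]1[N:1](C)[CH2:3][C@@H:4](C)[C@@H:2]1OC`, N5 carries a methoxycarbonyl group and a formal negative charge, while N1 carries a methyl group and a formal positive charge and is double-bonded to the methylene end C3. On the alkene, C2 carries a methoxy group and C4 a methyl group. Two bonds form: C3-C4 forms between the methylene end and the methyl-bearing alkene carbon, and N5-C2 forms between the negatively charged nitrogen and the methoxy-bearing carbon. C3-N1 drops to a single bond, and C4-C2 drops to a single bond. The product holds a five-membered ring made of N5, N1, C3, C4 and C2.

As drawn, from left to right, this step is a 1,3-dipolar cycloaddition of an azomethine imine to an alkene.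

The saddle point of this step, of exo shape with the methyl group as reference, and the minima on both sides were optimised at B3LYP-D3(BJ)/def2-SVP; the other levels named below are single points on those geometries. How high is the barrier at each level, what reaction energy goes with it, and how far does the number differ from level to level?

Energies are given in electronic energy at B3LYP-D3(BJ)/def2-SVP in the gas phase and a barrier is counted from the separated molecules, unless something else is named. For this step the calculation finds a 1.4 kcal/mol barrier at B3LYP-D3(BJ)/def2-SVP in the gas phase, in electronic energy, above the separated molecules. A complex of the two partners lies on the way to the saddle point, and from it the step requires a 6.6 kcal/mol barrier at B3LYP-D3(BJ)/def2-SVP in the gas phase, in electronic energy, above the complex of the two partners. Counted from the complex of the two partners the barrier in electronic energy at B3LYP-D3(BJ)/def2-SVP in the gas phase is 5.2 kcal/mol higher than counted from the separated molecules. The depth of the complex is no sharp number here: in a double-zeta basis close partners borrow each other's basis functions, and that lowers both the complex and the transition state by a few kcal/mol against the separated molecules.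

Now the single points on the same geometries. One of them yields a 5.3 kcal/mol barrier at PBE0-D3(BJ)/def2-TZVP//B3LYP-D3(BJ)/def2-SVP in the gas phase, in electronic energy, above the separated molecules. The other yields a 7.2 kcal/mol barrier at ωB97M-V/def2-TZVP//B3LYP-D3(BJ)/def2-SVP in the gas phase, in electronic energy, above the separated molecules.

Next come the reaction energies, for the whole path from the two reactants to the five-membered ring. The level of the optimisation assigns the step a reaction energy of -52.4 kcal/mol at B3LYP-D3(BJ)/def2-SVP in the gas phase, in electronic energy, between the separate, relaxed molecules of the two sides. The first single point assigns the same step a reaction energy of -53.8 kcal/mol at PBE0-D3(BJ)/def2-TZVP//B3LYP-D3(BJ)/def2-SVP in the gas phase, in electronic energy, between the separate, relaxed molecules of the two sides. The second assigns it a reaction energy of -55.8 kcal/mol at ωB97M-V/def2-TZVP//B3LYP-D3(BJ)/def2-SVP in the gas phase, in electronic energy, between the separate, relaxed molecules of the two sides.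

How far does each barrier lie from the value at the level of the optimisation? Set against B3LYP-D3(BJ)/def2-SVP, PBE0-D3(BJ)/def2-TZVP//B3LYP-D3(BJ)/def2-SVP raises the barrier, counted from the separated molecules, by 3.9 kcal/mol; both barriers are in electronic energy in the gas phase. Next, set against B3LYP-D3(BJ)/def2-SVP, ωB97M-V/def2-TZVP//B3LYP-D3(BJ)/def2-SVP raises the barrier, counted from the separated molecules, by 5.8 kcal/mol; both barriers are in electronic energy in the gas phase.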